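`COC[C:6]1=[C:10](Cl)[C:7](=[O:3])[C:9](=[O:4])[O:8]1>>COC[C:6]([C:10](Cl)=[C:7]=[O:3])=[O:8].[C-:9]#[O+:4]`

`CC(=O)c1ccc([C:6]2=[C:10](Cl)[C:7](=[O:3])[C:9](=[O:4])[O:8]2)cc1>>CC(=O)c1ccc([C:6]([C:10](Cl)=[C:7]=[O:3])=[O:8])cc1.[C-:9]#[O+:4]`

Each of the two reactions drawn here, read from left to right, is a loss of carbon monoxide from a furan-2,3-dione to an alpha-oxoketene.

The methoxymethyl member and the 4-acetylphenyl member are built on one and the same ring, five-membered, of four carbon atoms and one oxygen atom. Its atoms run O8, C6, C10, C7, C9 and back to O8. C6 and C10 are joined by the ring double bond, and C10 bears chlorine. C7 carries the carbonyl oxygen O3, and C9, bonded to O8, carries the carbonyl oxygen O4.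

In each reaction two bonds break: O8-C9 and C9-C7. Nothing in the drawing joins two atoms that were unbonded. The ring is thereby opened, and C9 and O4 end as carbon monoxide, with C9-O4 rising to a triple bond. In the remaining chain, O8-C6 rises to a double bond, C10-C6 drops to a single bond, and C7-C10 rises to a double bond. That chain is the alpha-oxoketene: C6 is a ketone carbon bearing O8, and C10, still with its chlorine, is joined to C7, the ketene carbon bearing O3.

The one group that is changed stands on C6. In the methoxymethyl member it is a methylene carbon bonded to a methoxy oxygen. In the 4-acetylphenyl member it is a benzene ring bonded to C6, with an acetyl group at the opposite ring position. C6 breaks no bond itself; it is bonded to O8, an atom that gives up its bond to C9.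

A gap is called only where it is larger than 1.0 kcal/mol; the barriers are given in electronic energy, all of them at B3LYP-D3(BJ)/def2-SVP; the two barriers have the same kind of zero: the reactant at its lowest located minimum; the energies in both media rest on the geometries optimised in the gas phase.

The methoxymethyl member's barrier stands at 28.7 kcal/mol and the 4-acetylphenyl member's at 35.0 kcal/mol in the gas phase; the methoxymethyl member's is the lower by 6.3 kcal/mol.

In a conductor-like polarizable continuum model of acetonitrile the calculation gives 31.5 kcal/mol for the methoxymethyl member and 37.7 kcal/mol for the 4-acetylphenyl member, a gap of 6.2 kcal/mol with the methoxymethyl member as the lower.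

With the change of medium the methoxymethyl member's barrier moves by +2.8 kcal/mol and the 4-acetylphenyl member's by +2.7 kcal/mol; the 4-acetylphenyl member's barrier less the methoxymethyl member's makes a gap of +6.3 kcal/mol before the change and of +6.2 kcal/mol after, a move of 0.1 kcal/mol.

Among 345 counted pairs that 238 reactions of the class form, the median size of a barrier's move is 3.0 kcal/mol, that of a gap's move 0.4 kcal/mol; 0.9 kcal/mol or less is the move of eight gaps in ten; the order that is called in the gas phase, in 196 pairs, stands in the conductor-like model of acetonitrile in 183, is turned round in none and is too close to call in 13; the count takes in this pair too.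

As for a further pair of this class, the gap in the conductor-like model of acetonitrile is usually found within 0.9 kcal/mol of the gap in the gas phase; a single barrier is another matter: its median move, 3.0 kcal/mol, is at least twice the gap's, 0.4 kcal/mol; how true the continuum model is lies outside these numbers.

This pair's gap moves by 0.1 kcal/mol, within the allowance of 0.9 kcal/mol; the pair's order holds: the methoxymethyl member has the lower barrier in the gas phase and in the conductor-like model of acetonitrile.

How often such an estimate holds was counted on some computed cases of the class; for further cases it may hold less often.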